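`[CH:3]#[N+:7][CH2-:1].c1cc([C:4]#[CH:2])co1`

The forecaster thought at once of the carbanion end at C1. I write the step down before going further: `[CH:3]#[N+:7][CH2-:1].c1cc([C:4]#[CH:2])co1>>c1cc([C:4]2=[CH:2][CH2:1][N:7]=[CH:3]2)co1`.

As drawn, from left to right, this step is a 1,3-dipolar cycloaddition of a nitrile ylide to an alkyne.

Partner A is `[CH:3]#[N+:7][CH2-:1]`, which bears C1, C3 and N7, and partner B is `[CH:2]#[C:4]c1ccoc1`, which bears C2 and C4.

I read the drawing atom by atom. Partner A has three heavy atoms in a row: C3, N7, C1. C1 is the methylene end and carries the formal negative charge. N7 carries the formal positive charge. C3 is triple-bonded to N7 and bears one hydrogen. In partner B, C2 is the terminal alkyne carbon. C4 is the internal one, and the furan ring hangs on it through a ring carbon. Two bonds must form: C1-C2 and C3-C4. Each joins a carbon of partner A to a carbon of partner B. N7 gets no new neighbour. The link between C4 and C2 is drawn triple on the left and double on the right, and so is the link between C3 and N7. The product is a five-membered ring with the furan ring on it. That is all the drawing gives me.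

Now I follow the forecaster's line. The forecaster pictured the highest filled orbital of partner A sitting on C1, probably wrongly, since in a simple nitrile ylide that orbital is usually larger on the nitrile carbon, C3. It reasoned that the furan ring should polarise the alkyne and leave the empty orbital larger on C2. The forecaster concluded that these two effects pointed the same way. It expected C1-C2 to be the shorter contact at the saddle point and C3-C4 the longer one. The forecaster judged the dipole to be very reactive. It expected the addition to be strongly exothermic. From those two points it inferred a low barrier and an early transition state. It also expected both forming bonds to stand distant from their final lengths at the saddle point.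

I take the items one at a time, starting with the energy. Here the level is ωB97M-V/def2-TZVP//B3LYP-D3(BJ)/def2-SVP in the gas phase, energies are told in electronic energy and a barrier is measured from the separated molecules, save where something else is named.

One figure for the climb comes from the geometry level: a barrier of 7.4 kcal/mol at B3LYP-D3(BJ)/def2-SVP in the gas phase, in electronic energy, above the separated molecules. The figure that counts here is a barrier of 9.6 kcal/mol at ωB97M-V/def2-TZVP//B3LYP-D3(BJ)/def2-SVP in the gas phase, in electronic energy, above the separated molecules. The blind forecast of 9.0 kcal/mol for the barrier in electronic energy above the separated molecules at ωB97M-V/def2-TZVP//B3LYP-D3(BJ)/def2-SVP in the gas phase proved 0.6 kcal/mol too low, which counts as a hit.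

I note that and look at the whole step, from one side of the arrow to the other. The calculation assigns it a reaction energy of -95.4 kcal/mol at ωB97M-V/def2-TZVP//B3LYP-D3(BJ)/def2-SVP in the gas phase, in electronic energy, between the separate, relaxed molecules of the two sides.

Next comes the geometry of the saddle point. I begin with the bond to the internal alkyne carbon. The optimised structure has a C3-C4 distance of 2.50 Å at the transition state. The forecast of 2.55 Å for C3-C4 proved 0.05 Å too long, which counts as a hit.

Then the bond to the terminal carbon, where the computed structure shows a C1-C2 distance of 2.41 Å. The forecast of 2.25 Å for C1-C2 proved 0.16 Å too short.

I set the two side by side. C1-C2 at the transition state, 2.41 Å, is shorter than C3-C4, 2.50 Å.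

The finished ring gives me the end point of each: a C3-C4 distance of 1.48 Å at the product end of the path and a C1-C2 distance of 1.50 Å.

What is the price of pulling each partner into its saddle-point shape? The electronic distortion energy of partner A at B3LYP-D3(BJ)/def2-SVP in the gas phase, 10.0 kcal/mol, is larger than that of partner B, 7.8 kcal/mol. Set against that price stands an electronic interaction energy of -10.3 kcal/mol between the two distorted partners at the transition state at B3LYP-D3(BJ)/def2-SVP in the gas phase.

One question remains: how far have the bonds come? Charges are IAO charges and bond orders are Wiberg bond orders in the IAO basis, at B3LYP-D3(BJ)/def2-SVP.

I start with the new bonds. The bond order of C3-C4 at the transition state, 0.20, and that of C1-C2, 0.23, are about the same. Beside them I place C4-C2 with a bond order of 2.58 at the transition state and N7-C1 with a bond order of 1.47.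

Now I turn those orders into progress. C3-C4 has covered 18% of the way to its product bond order, and C1-C2 has covered 22% of the way to its product bond order. The two forming bonds have made 20% of their change in bond order on average. Along the path the bonds change in one stage.

The blind forecast that the transition state would be early holds: this is an early transition state.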